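`C=[CH:5][NH:2]/[C:3](C)=[CH:7]\N`

What correction does the barrier of this step take, and what margin do I keep on a further step of its kind?

Begin with the ring of four reacting atoms at the saddle point, N2, C3, C7 and C5, where the bonds change in this step: `C=[CH:5][NH:2]/[C:3](C)=[CH:7]\N>>[H]/[N:2]=[C:3](\C)[CH:7](N)[CH:5]=C`. The steps classed with this one are steps that start from one molecule, taken from two public data sets and computed anew; they share one pattern of bonds with it: a carbon-carbon bond forms, a carbon-nitrogen bond breaks, a carbon-nitrogen single bond becomes a double bond and a carbon-carbon double bond becomes a single bond. For the class it counts which bonds change and which of them share an atom, nothing else in the molecule; no member has more than 10 non-hydrogen atoms.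

Now let us read the drawing slowly. The reactant is an open chain with a nitrogen in its middle. N2 carries one hydrogen and two carbon arms. One arm is a vinyl group, attached through C5, and its far carbon is a methylene end. The other arm starts at C3, which bears a methyl group and stands in a double bond to C7. C7 bears one hydrogen and an amino group.

C5 changes its partner: N2-C5 breaks and C7-C5 forms, a new carbon-carbon bond that places the vinyl group on C7. In the same step, N2-C3 rises to a double bond and C3-C7 drops to a single bond. The product, `[H]/[N:2]=[C:3](\C)[CH:7](N)[CH:5]=C`, is an open-chain imine: N2 now bears its hydrogen and a double bond to C3, and C7 bears a hydrogen, the amino group and the vinyl group.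

Both barriers count from the minimum at the reactant end of the path, at B3LYP-D3(BJ)/def2-SVP in the gas phase, with geometries and harmonic frequencies of that level; in this class one molecule passes through the saddle point. No vibration is ever at rest; what all of them keep at absolute zero is the zero-point energy, and its change enters the barrier. This step's barrier goes from 70.0 kcal/mol in electronic energy to 67.7 kcal/mol with zero-point energy: by -2.3 kcal/mol. Four in five of 194 counted steps of the class show a correction from -3.1 kcal/mol to -1.6 kcal/mol, median -2.3 kcal/mol; this step's correction lies inside that range. Taking 2.3 kcal/mol off the electronic barrier of each of these steps gave the one with zero-point energy to within 0.8 kcal/mol in at least four cases in five: the margin to keep. Here: 67.7 kcal/mol with the median correction, 67.7 kcal/mol by the calculation: 0.0 kcal/mol apart, inside the margin.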